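The bonds at stake in `C1COC(C[C:8](CC2OCCO2)=[O+:4][O-:5])O1>>C1COC(C[C:8]2(CC3OCCO3)[O:5][O:4]2)O1` are C8-O5, which has to be made, and C8-O4, which drops to a single bond; the drawing marks no bond as broken. The step drawn here, read from left to right, is a closure of a carbonyl oxide to a dioxirane. The reactant, `C1COC(C[C:8](CC2OCCO2)=[O+:4][O-:5])O1`, carries two formal charges of opposite sign on adjacent atoms, and its net charge is zero. O4 bears the positive charge, with a double bond to C8 and a single bond to O5. O5 bears the negative charge and is bonded to O4 alone. C8 and O5 are the two ends of this three-atom chain. C8 bears no hydrogen. Beyond O4 it carries two identical substituents, each a methylene carbon bonded to the ring carbon of a dioxolane, the carbon that lies between the two ring oxygens. Each dioxolane is a five-membered ring of two oxygens and three carbons, and the carbon between its oxygens bears one hydrogen. No atom of either ring is bonded directly to C8, O4 or O5. What is new in the product, `C1COC(C[C:8]2(CC3OCCO3)[O:5][O:4]2)O1`, is a three-membered ring of C8, O4 and O5. C8 now bears the two ring oxygens and the two methylene carbons, all by single bonds, and O4 and O5 each hold two single bonds and no formal charge. The geometries come from B3LYP-D3(BJ)/def2-SVP; the barriers, electronic energies in the gas phase, count from the reactant at its lowest located minimum. Between B3LYP/def2-SVP and B3LYP-D3(BJ)/def2-SVP this step's barrier moves by +1.4 kcal/mol: from 23.1 kcal/mol to 24.5 kcal/mol. The median move among 32 steps of its class computed alike is 0.0 kcal/mol; the middle eight tenths reach from -0.9 kcal/mol to +0.3 kcal/mol: this step lies over the upper end of that span. At 0.0 kcal/mol the class's median move adds little, so the allowance matters most; for a next step computed alike, put the B3LYP-D3(BJ)/def2-SVP barrier at the B3LYP/def2-SVP barrier plus the class's median, allowance 0.9 kcal/mol: among the steps counted the allowance covered eight of ten or more. Taken as it is, this step's barrier at B3LYP/def2-SVP misses the one at B3LYP-D3(BJ)/def2-SVP by 1.4 kcal/mol; after the median is added the sum, 23.1 kcal/mol, stands 1.4 kcal/mol away, outside the allowance. This step is one of the 32 steps counted.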